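At the transition state of this step, how far apart are the two carbons that join, and how high is the barrier there?

Start from what is drawn: `c12sc(NS(c3ccc(NCc4c([c:3]c(Br)cc4)OC[CH:1]=[CH2:2])cc3)(=O)=O)nc2cccc1>>[c:3]12c(Br)ccc(CNc3ccc(S(=O)(=O)Nc4sc5ccccc5n4)cc3)c1OC[CH:1][CH2:2]2`. The reaction is a six-membered ring closure by an aryl radical on an allyl group.

What has to be known about the reactant? C3 is the ring carbon that carries the unpaired electron, and it stands between the carbon bearing bromine and the carbon bearing the ether oxygen. That oxygen holds a methylene group, and this methylene group holds C1. C1 is double-bonded to C2, the terminal carbon of the allyl group. The other neighbour of the oxygen-bearing ring carbon carries the methylene group of the amine arm.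

Which bonds change? C2-C3 forms. Nothing breaks as drawn. C2-C1 becomes a single bond, and in the product the unpaired electron stands on C1.

Two things remain open. How far apart are C2 and C3 in the transition state, and how much has the double bond between C1 and C2 stretched there? The calculation finds C2-C3 measuring 2.33 Å in the transition state and C2-C1 at 1.34 Å at the saddle point.

How do these lengths stand beside the two drawn species? The optimised structures have C2-C1 of length 1.32 Å at the path's reactant end, C2-C3 at 1.51 Å at the product end of the path and C2-C1 at 1.48 Å at the path's end.

Lengths alone carry no energy, and a sceptic needs to know where the energies come from. The neural network potential OrbMol v2 yielded the structures and energies. Before any energy is read: barriers count from the minimum at the start of the path, in gas-phase free energy (Grimme's treatment of low modes, 298 K, 1 atm).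

How large is the barrier, then? This step faces a 5.5 kcal/mol barrier. The barrier comes from one initial conformer.

Where does the step finish? The computation returns a reaction energy of -39.9 kcal/mol between the two end minima. The potential stands in for ωB97M-V with def2-TZVPD.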